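Which bonds have to be made and broken to get from the left side to the right side of `C[N:8]=[N+:2]=[N-:6].COC(C[C:1]#[CH:5])OC>>COC(C[c:1]1[n:8](C)[n:2][n:6][cH:5]1)OC`?

The step drawn here, read from left to right, is a 1,3-dipolar cycloaddition of an azide to an alkyne.

The bonds to make are two: N8-C1 forms, and N6-C5 forms, while no bond is drawn as breaking. Take the azide: it is a chain of three nitrogens, with the methyl group on N8, the formal positive charge on N2 and the formal negative charge on N6. The other molecule is a terminal alkyne, with one hydrogen on C5 and, on C1, a methylene group joined to a carbon that bears two methoxy groups and a hydrogen. N8-N2 and N2-N6, drawn double in the azide, end as bonds of the new ring, and so does C1-C5, drawn triple in the alkyne. That ring has five atoms, C1, N8, N2, N6 and C5, and the product is a triazole. Its two substituents stand on neighbouring ring atoms, N8 and C1, and it is drawn with no formal charges.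

Every structure stays as optimised in the gas phase; a solvent model changes the energy alone; each barrier stands above the separated molecules; all barriers rest on electronic energies from B3LYP-D3(BJ)/def2-SVP. For this step a barrier of 13.2 kcal/mol in the gas phase stands beside one of 14.5 kcal/mol in a conductor-like polarizable continuum model of toluene: a change of +1.3 kcal/mol. Across the 486 steps counted in this class, the shifts centre on a median of +1.1 kcal/mol, with eight of ten inside +0.6 kcal/mol to +1.7 kcal/mol; this step is one of the counted; it lies within that span. Turning to a further step of this class, the class's rule gives that step's barrier in the conductor-like model of toluene as the one in the gas phase plus 1.1 kcal/mol, in most cases within 0.6 kcal/mol, the span's greatest distance from the median; the margin is on the shift alone, not on how true the continuum model is; with 0.6 kcal/mol of margin on 1.1 kcal/mol, eight cases of ten share the sign of the shift, while its size runs from +0.6 kcal/mol to +1.7 kcal/mol. For the step at hand, 13.2 kcal/mol plus 1.1 kcal/mol gives 14.3 kcal/mol, and the calculation in the conductor-like model of toluene has 14.5 kcal/mol, so that 0.2 kcal/mol lies between the two, inside the margin; without the 1.1 kcal/mol of the rule the gap is 1.3 kcal/mol.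

How often such an estimate holds was counted on some computed cases of the class; for further cases it may hold less often.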